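`CC(=O)[N-:6]/[N+:5](C)=[N:7]/C(F)(F)F.N#CC[C:1]#[CH:9]`

Which bonds form and which change when the two molecules of this reaction combine? On the first molecule an acetyl group sits on N6, a methyl group on N5 and a trifluoromethyl group on N7; on the second a cyanomethyl group sits on C1, and C9 carries a hydrogen. The reaction as drawn is `CC(=O)[N-:6]/[N+:5](C)=[N:7]/C(F)(F)F.N#CC[C:1]#[CH:9]>>CC(=O)[N:6]1[N:5](C)[N:7](C(F)(F)F)[C:1](CC#N)=[CH:9]1`. As drawn, from left to right, this step is a 1,3-dipolar cycloaddition of an azimine to an alkyne.

The azimine on the left is an open chain of three nitrogens, N6, N5 and N7, with a formal negative charge on N6 and a formal positive charge on N5. Its N7-N5 bond is drawn double. The alkyne is terminal: C1 and C9 share a triple bond, and the cyano group stands one methylene away from C1. The product on the right is one neutral molecule, with a ring of five atoms made of N6, N5, N7, C1 and C9. Two bonds form. N7-C1 is a new bond from the nitrogen with the trifluoromethyl group to the inner alkyne carbon, and N6-C9 is a new bond from the nitrogen with the acetyl group to the terminal alkyne carbon. N7-N5 drops to a single bond. C1-C9, triple on the left, is a double bond on the right. The formal charges on N6 and N5 are gone in the product as drawn. No drawn bond breaks.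

In this class two molecules become one; a reaction energy here is the product side's energy less the reactant side's, taken between the separate, relaxed molecules of the two sides; geometries, harmonic frequencies and energies are all computed at B3LYP-D3(BJ)/def2-SVP in the gas phase; 298.15 K, every species an ideal gas at 1 atm. The electronic reaction energy of this step, -73.4 kcal/mol, becomes -55.5 kcal/mol in free energy: the correction amounts to +17.9 kcal/mol. By itself the entropy term is +14.7 kcal/mol: of two molecules' translation and rotation only one molecule's is left in the product; zero-point energy and thermal enthalpy make up the other +3.2 kcal/mol of the correction. Over all 22,021 computed steps in which two molecules become one, whatever their class, none larger than 28 non-hydrogen atoms, +18.1 kcal/mol is the median correction, and from +16.1 kcal/mol to +19.7 kcal/mol lie four in five; for a similar step of a class not counted here: add 18.1 kcal/mol to its electronic reaction energy; margin 2.0 kcal/mol. The margin is too narrow for some kinds of joining, though, whose correction is only about 15 kcal/mol. Narrowed to this class (413 counted steps) the median correction is +17.3 kcal/mol and four in five fall between +15.5 kcal/mol and +18.9 kcal/mol; this step lies inside that range. To estimate the reaction energy in free energy of a further step of this class, add 17.3 kcal/mol to its electronic reaction energy and allow 1.8 kcal/mol, that range's farthest reach from its median; such a margin covers the correction alone and says nothing of how accurate either reaction energy is. On this step, by the count of molecules alone, -73.4 kcal/mol plus 18.1 kcal/mol gives -55.3 kcal/mol, 0.2 kcal/mol from the computed -55.5 kcal/mol: inside the count's margin of 2.0 kcal/mol. The class's rule yields -73.4 kcal/mol plus 17.3 kcal/mol, that is -56.1 kcal/mol, and leaves 0.6 kcal/mol to the computed -55.5 kcal/mol: inside the class's margin of 1.8 kcal/mol; the nearer estimate is the coarser one.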